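`COC[N:6]=[N+:1]=[N-:2].COC(=O)[C:9]#[C:4]C(F)(F)F`

This case turns on a ring of five atoms, N6, N1, N2, C9 and C4, and the reaction as drawn shows where each of them stands: `COC[N:6]=[N+:1]=[N-:2].COC(=O)[C:9]#[C:4]C(F)(F)F>>COC[n:6]1[n:1][n:2][c:9](C(=O)OC)[c:4]1C(F)(F)F`. As drawn, from left to right, this step is a 1,3-dipolar cycloaddition of an azide to an alkyne.

In the azide `COC[N:6]=[N+:1]=[N-:2]` the three nitrogens form a chain. N6 carries the methoxymethyl group, N1 in the middle bears the formal positive charge, and N2 at the open end bears the formal negative charge. In the alkyne `COC(=O)[C:9]#[C:4]C(F)(F)F` the triple bond joins C9, which bears the ester group, to C4, which bears the trifluoromethyl group. The product `COC[n:6]1[n:1][n:2][c:9](C(=O)OC)[c:4]1C(F)(F)F` holds every atom of both reactants. Two bonds form, N6-C4 and N2-C9, and the drawn ring contains three nitrogens in a row and two carbons. C4-C9 is drawn as a triple bond in the alkyne and as a ring bond in the product, while N6-N1 and N1-N2 are drawn as the double bonds of the azide and as ring bonds in the product.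

What the drawing cannot give is the height of the path and the place of its highest point along the stretch in which the bonds change. For those matters a convention is needed. Here the level is B3LYP-D3(BJ)/def2-SVP in the gas phase, energies are told in electronic energy and a barrier is measured from the complex of the two partners, save where something else is named. For the bonds, the bond orders are of Wiberg's kind, in the IAO basis. The path has a single stage.

The atoms to watch are N6 with C4 and N2 with C9. 26% of the way along the stretch of the path in which the bonds change, the electronic energy at B3LYP-D3(BJ)/def2-SVP in the gas phase lies 13.9 kcal/mol above the complex of the two partners; N6-C4 measures 2.17 Å (bond order 0.23), N2-C9 measures 2.40 Å (0.16).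

Where does the transition state lie? The transition state comes at 36% of the stretch of the path in which the bonds change.

How high does the path stand at that point? The calculation gives a 14.8 kcal/mol barrier above the complex of the two partners, in electronic energy at B3LYP-D3(BJ)/def2-SVP in the gas phase. Beside it stands a 17.0 kcal/mol barrier above the complex of the two partners, in electronic energy at ωB97M-V/def2-TZVP//B3LYP-D3(BJ)/def2-SVP in the gas phase.

How far have the forming bonds come at the saddle point? The two forming bonds have made 22% of their change in bond order at the transition state, on average: by that measure (under 40% early, over 60% late) it is early; where it lies on the way, in per cent of the stretch, is another measure.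

Past the transition state, the bonds to read are again N6-C4 and N2-C9. 76% of the way along the stretch of the path in which the bonds change, the electronic energy at B3LYP-D3(BJ)/def2-SVP in the gas phase lies 16.1 kcal/mol below the complex of the two partners; N6-C4 measures 1.61 Å (bond order 0.93), N2-C9 measures 1.75 Å (0.89).

From the point at 76% of that stretch the energy has 52.9 kcal/mol yet to fall to the minimum at the product end of the path. The calculation assigns the step a -69.0 kcal/mol reaction energy between the minima at the two ends of the path, in electronic energy at B3LYP-D3(BJ)/def2-SVP in the gas phase.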